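`CC(C)/[CH:6]=[S+:7]/[O-:5].CC(=O)OCC[C:3]#[CH:9]>>CC(=O)OCC[C:3]1=[CH:9][C@H:6](C(C)C)[S:7][O:5]1`

`CC(C)/[CH:6]=[S+:7]/[O-:5].CCCC[C:3]#[CH:9]>>CCCC[C:3]1=[CH:9][C@@H:6](C(C)C)[S:7][O:5]1`

Read from left to right, both reactions drawn here are of one class: each is a 1,3-dipolar cycloaddition of a sulfine (a thiocarbonyl oxide) to an alkyne.

One group separates the acetoxymethyl member from the propyl member: the methylene attached to C3 of the alkyne carries an acetoxymethyl group in the acetoxymethyl member and a propyl group in the propyl member. That group sits further off from the reacting atoms: C3 gains a bond, the methylene stands next to C3, and the changed group hangs one atom beyond it.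

The sulfine is the same in both members. C6 bears a hydrogen and an isopropyl group and is double-bonded to S7, which is drawn with a positive charge and carries O5, drawn with a negative charge. Each alkyne is terminal: C9 bears a hydrogen, C3 bears the chain, and the two share a triple bond. Two bonds form in both members: C6-C9 joins the sulfine carbon to the terminal alkyne carbon, and O5-C3 joins the oxygen to the internal alkyne carbon. No bond breaks as drawn. C6-S7 drops to a single bond, and C9-C3 drops to a double bond. Each product is a neutral five-membered ring running C3, C9, C6, S7, O5, with the isopropyl group on C6 and the chain on C3.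

Every barrier below is an electronic energy in the gas phase; for either member a barrier is the height above the separated molecules; which barrier is the lower is said only for gaps over 1.0 kcal/mol; one set of geometries, from B3LYP-D3(BJ)/def2-SVP, serves both levels.

At B3LYP-D3(BJ)/def2-SVP the barrier is 7.0 kcal/mol for the acetoxymethyl member and 10.1 kcal/mol for the propyl member: the acetoxymethyl member has the lower one, by 3.1 kcal/mol.

The acetoxymethyl member comes to a barrier of 17.4 kcal/mol at B3LYP-D3(BJ)/def2-TZVP, the propyl member to one of 17.9 kcal/mol, a gap of 0.5 kcal/mol: too close to call.

Set against B3LYP-D3(BJ)/def2-SVP, B3LYP-D3(BJ)/def2-TZVP moves the acetoxymethyl member's barrier by +10.4 kcal/mol and the propyl member's by +7.8 kcal/mol; the propyl member's barrier less the acetoxymethyl member's makes a gap of +3.1 kcal/mol before the change and of +0.5 kcal/mol after, a move of 2.6 kcal/mol.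

For the 562 pairs counted in this class, which 457 reactions make up, a gap moves by 0.6 kcal/mol in the median where a barrier moves by 8.1 kcal/mol (sizes alone), and by 1.0 kcal/mol or less in eight pairs of ten; counted over the 276 pairs whose gap is called at B3LYP-D3(BJ)/def2-SVP: the same order at B3LYP-D3(BJ)/def2-TZVP in 217, the other order in none, too close to call in 59; this pair is among those counted.

Should a further pair of this class come up, the gap at B3LYP-D3(BJ)/def2-SVP carries over to B3LYP-D3(BJ)/def2-TZVP as it is, within 1.0 kcal/mol in eight cases of ten; a barrier by itself moves by 8.1 kcal/mol in the median, at least twice as far as a gap (0.6 kcal/mol); what is counted is how the change of level carries through a pair, not the error of either level.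

The gap of this pair moves by 2.6 kcal/mol, which lies beyond the 1.0 kcal/mol of eight in ten; and the order that is called at B3LYP-D3(BJ)/def2-SVP cannot be called at B3LYP-D3(BJ)/def2-TZVP.

How often such an estimate holds was counted on some computed cases of the class; for further cases it may hold less often.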